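Which bonds change when this ring gives off dihydrogen, and how high is the barrier of the step?

Start with the drawing: `Clc1ccccc1[C:10]1=[CH:7][CH2:8][CH:2]=[CH:4][CH2:5]1>>Clc1ccccc1-[c:10]1[cH:7][cH:8][cH:2][cH:4][cH:5]1.[H][H]`. As drawn, from left to right, this step is a loss of dihydrogen from a cyclohexa-1,4-diene to an arene.

Look at what stands on the reacting atoms. The reactant is a six-membered carbon ring whose two drawn double bonds are C7-C10 and C4-C2. C10 carries a chlorophenyl group, with the chlorine on the phenyl carbon next to the one bonded to C10. C7 carries one hydrogen, and so do C2 and C4. C8 and C5 are the two methylene carbons of the ring: C8 bears H8 and an unnamed hydrogen, and C5 bears H5 and an unnamed hydrogen. Going round the ring, C8 is bonded to C7 and C2, and C5 is bonded to C10 and C4, so the two methylene carbons stand opposite each other, with C7 and C10 on one side and C2 and C4 on the other. C5 is thus a direct neighbour of the carbon that holds the chlorophenyl group.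

Now the changes. Two bonds break, H8-C8 and C5-H5, and one bond forms, H8-H5, which joins a hydrogen of C8 to a hydrogen of C5. Each methylene carbon keeps its unnamed hydrogen. The four ring bonds drawn as single in the reactant, C8-C7, C8-C2, C10-C5 and C5-C4, gain double-bond character, and the two drawn double bonds, C7-C10 and C4-C2, become arene ring bonds. The chlorophenyl ring keeps all its bonds as drawn.

What is new in the product is a benzene ring made of C10, C7, C8, C2, C4 and C5, in which C10 bears the chlorophenyl group and each of the other five atoms bears one hydrogen, beside a molecule of dihydrogen made of H8 and H5.

Both barriers count from the reactant at its lowest located minimum, at B3LYP-D3(BJ)/def2-SVP, with geometries and harmonic frequencies of that level, as an ideal gas at 298.15 K and 1 atm; in this class one molecule passes through the saddle point. The Gibbs free energy of activation is the electronic barrier plus the changes in zero-point energy and thermal enthalpy, plus the entropy term, which is minus the temperature times the change in entropy. This reaction's barrier: 46.7 kcal/mol in electronic energy, 42.8 kcal/mol in free energy; the correction is -3.9 kcal/mol. 74 reactions of the class are counted: their median correction is -4.0 kcal/mol, and four of five run from -4.3 kcal/mol to -3.5 kcal/mol; here it lies inside that range. A margin of 0.5 kcal/mol around the electronic barrier less 4.0 kcal/mol took in at least four in five of these reactions: keep it for a further reaction. For this reaction the median correction gives 42.7 kcal/mol, the computed barrier 42.8 kcal/mol: a gap of 0.1 kcal/mol, inside the margin.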